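`C[C@:2]12C[C@H:9]1[C:7](=O)[O:3]2`

Two bonds have to go: C9-C7 breaks and C2-O3 breaks. Nothing new forms between separate atoms. The starting material `C[C@:2]12C[C@H:9]1[C:7](=O)[O:3]2` is a bicycle in which a three-membered carbon ring and a four-membered lactone ring share the C2-C9 edge. C2 carries the methyl group and the ring oxygen O3, while C9 carries the carbonyl carbon C7. Cutting the two bonds named above splits the lactone across the middle. C7 and O3 leave as `O=[C:7]=[O:3]`, and the three-membered carbon ring stays behind as `C[C:2]1=[CH:9]C1`. In the drawn structures C2-C9 rises to a double bond and C7-O3 rises to a double bond as well. At the saddle point the reacting atoms C2, O3, C7 and C9 form a ring of four atoms.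

As someone who only wants to know what such a fragmentation costs, I ask two things. How high is the climb to that saddle point? And how much does the answer move when the same stationary points are evaluated at another level?

A word on conventions comes before any energy: unless something else is named, an energy here is an electronic energy at B3LYP-D3(BJ)/def2-SVP in the gas phase, and a barrier is counted from the minimum at the reactant end of the path. For the geometry's own level the calculation gives a barrier of 44.4 kcal/mol in electronic energy above the minimum at the reactant end of the path at B3LYP-D3(BJ)/def2-SVP in the gas phase. The energy change across the step comes out as a reaction energy of 2.5 kcal/mol in electronic energy between the minima at the two ends of the path at B3LYP-D3(BJ)/def2-SVP in the gas phase.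

What does the dispersion term contribute to this? With it left out, the calculation gives a barrier of 44.9 kcal/mol in electronic energy above the minimum at the reactant end of the path at B3LYP/def2-SVP//B3LYP-D3(BJ)/def2-SVP in the gas phase. Put as a shift, at B3LYP-D3(BJ)/def2-SVP, in electronic energy, the D3(BJ) dispersion term moves the barrier, counted from the minimum at the reactant end of the path, by 0.5 kcal/mol, which counts as about the same.

Next come the two levels with the triple-zeta basis set, taken as single points. For one of them the calculation gives a barrier of 50.2 kcal/mol in electronic energy above the minimum at the reactant end of the path at M06-2X/def2-TZVP//B3LYP-D3(BJ)/def2-SVP in the gas phase, together with a reaction energy of 3.1 kcal/mol in electronic energy between the minima at the two ends of the path at M06-2X/def2-TZVP//B3LYP-D3(BJ)/def2-SVP in the gas phase. Against the geometry's own level, in electronic energy in the gas phase, the change from B3LYP-D3(BJ)/def2-SVP to M06-2X/def2-TZVP//B3LYP-D3(BJ)/def2-SVP raises the barrier, counted from the minimum at the reactant end of the path, by 5.9 kcal/mol.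

For the remaining level the calculation gives a barrier of 49.8 kcal/mol in electronic energy above the minimum at the reactant end of the path at ωB97M-V/def2-TZVP//B3LYP-D3(BJ)/def2-SVP in the gas phase. Its energy change across the step is a reaction energy of 5.3 kcal/mol in electronic energy between the minima at the two ends of the path at ωB97M-V/def2-TZVP//B3LYP-D3(BJ)/def2-SVP in the gas phase. Here, in electronic energy in the gas phase, the change from B3LYP-D3(BJ)/def2-SVP to ωB97M-V/def2-TZVP//B3LYP-D3(BJ)/def2-SVP raises the barrier, counted from the minimum at the reactant end of the path, by 5.4 kcal/mol.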